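A ketone and a carboxylic acid sit in one open chain, and the reacting atoms are the ketone carbon, its oxygen, the acid carbon and the carbon that bears the acid. The reaction as drawn is `C[C:1](C[C@@H:2](C)[C:7](=O)O)=[O:6]>>C[C@:1]1([O:6][C:7](=O)O)C[C@H:2]1C`.

A class here gathers steps in which the same bonds change; in this step a carbon-carbon bond forms, a carbon-oxygen bond forms, a carbon-carbon bond breaks and a carbon-oxygen double bond becomes a single bond; its fellow members are steps that start from one molecule, from two public data sets, recomputed here. For the class it counts which bonds change and which of them share an atom, nothing else in the molecule; no member has more than 10 non-hydrogen atoms.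

C1 is the ketone carbon: it carries a methyl group, its carbonyl oxygen O6 and a methylene that links it to C2. C2 is a stereocentre bearing a hydrogen, a methyl group and the acid carbon C7. C7 carries a carbonyl oxygen and a hydroxyl group. In this step C2-C7 breaks and C2-C1 forms, joining the two carbons on either side of the methylene. C7-O6 forms as well, and C1-O6 drops to a single bond. At the saddle point the reacting atoms C1, O6, C7 and C2 form a ring of four atoms. The product `C[C@@H:2]1C[C@:1]1(C)[O:6][C:7](=O)O` has a new cyclopropane ring, made up of C1, C2 and the methylene. C1 now bears a methyl group and O6, and it has become a stereocentre. O6 links the ring to C7, which is now bonded to three oxygens as a carbonate half-ester.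

The two barriers are taken from the minimum at the reactant end of the path; one level serves throughout, B3LYP-D3(BJ)/def2-SVP in the gas phase, for geometries and harmonic frequencies too; in this class one molecule passes through the saddle point. To the electronic barrier is added the change in zero-point energy, the energy that a molecule's vibrations keep even at absolute zero. This step's barrier: 89.8 kcal/mol in electronic energy, 87.4 kcal/mol with zero-point energy; the correction is -2.4 kcal/mol. Counted over 118 of the class's steps, the correction has a median of -2.3 kcal/mol; the middle four fifths reach from -3.8 kcal/mol to -1.5 kcal/mol; the step told here lies inside that range. The rule to carry over: electronic barrier less 2.3 kcal/mol gives the barrier with zero-point energy, within 1.5 kcal/mol for at least four in five counted steps. 89.8 kcal/mol less 2.3 kcal/mol leaves 87.5 kcal/mol; computed: 87.4 kcal/mol; the gap, 0.1 kcal/mol, lies inside the margin.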